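Take a forecaster with the drawings in hand and no number from the calculation. The drawn step is `Cc1cccc([C:2]#[N+:4][S-:1])c1.CO[CH:6]=[CH2:3]>>CO[C@H:6]1[C:2](c2cccc(C)c2)=[N:4][S:1][CH2:3]1`. As drawn, from left to right, this step is a 1,3-dipolar cycloaddition of a nitrile sulfide to an alkene. Partner A is `Cc1cccc([C:2]#[N+:4][S-:1])c1`, which bears S1, C2 and N4, and partner B is `[CH2:3]=[CH:6]OC`, which bears C3 and C6. Two bonds form, C2-C6 and S1-C3, while C2-N4 drops from a triple to a double bond and C6-C3 drops to a single bond. The methoxy group stands on C6, and the aryl group with its methyl stands on C2. The product is a five-membered ring.

What would someone reason from these drawings alone? The forecaster reasoned that the methoxy group would push electron density toward C3. It reasoned that C3 would then be the nucleophilic end of the alkene and C6 the electrophilic end. The forecaster judged that C2 would be the electrophilic terminus of the dipole and sulfur the nucleophilic one. To the forecaster, joining C2 to C6 would be the less favourable pairing, and that mismatch should make the barrier higher than in the other orientation. The forecaster argued that the high reactivity of the dipole should offset the mismatch. The forecaster assumed that the entropic penalty would be largely paid in the complex, and that the climb from there should stay close to the electronic barrier plus an increment. The forecaster reasoned that large, soft sulfur could stay at long range and still interact with the polarizable alkene. So S1-C3 was expected to be clearly the longer of the two forming bonds at the saddle point. The forecaster concluded that turning a linear dipole into a ring with two new sigma bonds should release much free energy, and that the transition state should therefore lie early with its bonds still long.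

Now to the calculation, and to what has to be known first. Does the path stop anywhere on the way? The path runs in one stage. What, then, are the distances at its saddle point? The optimised structure has C2-C6 at 2.19 Å at the transition state; the forecast of 2.15 Å for C2-C6 was 0.04 Å too short, which counts as a hit. The other forming bond stands at S1-C3 at 2.65 Å. The forecast of 2.55 Å for S1-C3 was 0.10 Å too short, which counts as a hit.

A distance alone leaves open how much bond is there, and that measure needs a definition: charges are IAO charges and bond orders are Wiberg bond orders in the IAO basis, at B3LYP-D3(BJ)/def2-SVP. What do the bonds look like at the saddle point? The calculation has a bond order of 0.32 for C2-C6 at the transition state and a bond order of 0.30 for S1-C3. The two old bonds at the reacting centres stand at a bond order of 2.07 for C2-N4 and a bond order of 1.54 for C6-C3. How far has the pair of new bonds come? The two forming bonds have made 32% of their change in bond order on average. As to where the saddle point lies along the path, the blind forecast that the transition state would be early holds: this is an early transition state.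

Energies come next, and their convention has to be fixed: barriers are counted from the complex of the two partners; unless something else is named they are given in free energy (low modes after Grimme, 1 M), in the gas phase, at PBE0-D3(BJ)/def2-TZVP//B3LYP-D3(BJ)/def2-SVP. Who pays for reaching this shape? The electronic distortion energy of partner B at B3LYP-D3(BJ)/def2-SVP in the gas phase, 8.0 kcal/mol, is smaller than that of partner A, 20.0 kcal/mol. Against that cost stands an electronic interaction energy of -19.6 kcal/mol between the two distorted partners at the transition state at B3LYP-D3(BJ)/def2-SVP in the gas phase. Which orbital pair lies closer? The gap from the HOMO of partner A to the LUMO of partner B at B3LYP-D3(BJ)/def2-SVP, 6.6 eV, is larger than the gap from the HOMO of partner B to the LUMO of partner A at B3LYP-D3(BJ)/def2-SVP, 4.4 eV. What lies at the far end of the path? There the calculation has a reaction energy in free energy (low modes after Grimme, 1 M) between the minima at the two ends of the path at PBE0-D3(BJ)/def2-TZVP//B3LYP-D3(BJ)/def2-SVP in the gas phase that comes to -35.4 kcal/mol.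

One question remains, the height of the climb from the complex, and a sceptic will ask how much it depends on the method. The barrier in free energy (low modes after Grimme, 1 M) above the complex of the two partners in the gas phase, always with the saddle point and the minima on both sides as optimised at B3LYP-D3(BJ)/def2-SVP, comes to 18.2 kcal/mol at B3LYP-D3(BJ)/def2-SVP, 20.6 kcal/mol at B3LYP/6-31G(d), 20.6 kcal/mol at M06-2X/6-31G(d), 22.2 kcal/mol at ωB97X-D/6-311+G(d,p) and 17.4 kcal/mol at PBE0-D3(BJ)/def2-TZVP. The blind forecast of 16.0 kcal/mol for the barrier in free energy (low modes after Grimme, 1 M) above the complex of the two partners at PBE0-D3(BJ)/def2-TZVP//B3LYP-D3(BJ)/def2-SVP in the gas phase was 1.4 kcal/mol too low, which counts as a hit.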